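`C1CC1[C@@H:7]1O[CH2:1][CH:2]=[CH:4]1`

Let us stand at the board and start with what sits where. C7 carries the cyclopropyl group, the ring oxygen and the hydrogen H7. C1, on the other side of that oxygen, carries H1 and one further hydrogen. Next to C7 stands C4, next to C1 stands C2, and C4 and C2 share the double bond of the ring. The ring as drawn has five members, one of them oxygen. We write the step out in full: `C1CC1[C@@H:7]1O[CH2:1][CH:2]=[CH:4]1>>C1CC1[c:7]1o[cH:1][cH:2][cH:4]1.[H][H]`.

As drawn, from left to right, this step is a loss of dihydrogen from a five-membered ring (a 1,4-elimination across the ring).

We can read the changes from the drawing. H7-C7 breaks, C1-H1 breaks, and H7-H1 forms. C7-C4 rises to a double bond, C2-C1 rises to a double bond, and C4-C2 drops to a single bond.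

From these structures alone one would expect the two hydrogens to be delivered to each other across the ring. The forecaster reasoned that the electrons would shift in a closed loop through a single transition state with no intermediate. The forecaster reasoned that the barrier would come from the two hydrogens having to approach each other while still partly bonded to carbon. It reasoned that the ring oxygen should lower that barrier somewhat by weakening the adjacent carbon-hydrogen bonds. The forecaster thought that the cyclopropyl group should stabilize developing unsaturation at C7, and that H7-C7 would stretch earlier than C1-H1. The forecaster judged that the transition state should sit roughly midway, since the reaction would be only moderately exothermic.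

We turn now to the calculation. Barriers are counted from the minimum at the reactant end of the path; unless something else is named they are given in electronic energy, in the gas phase, at B3LYP-D3(BJ)/def2-SVP. Alongside that, by bond order is meant the Wiberg bond order in the IAO basis, by charge the IAO charge.

We keep our eyes on H7-H1, H7-C7 and C1-H1: at 28% of the stretch of the path in which the bonds change the electronic energy at B3LYP-D3(BJ)/def2-SVP in the gas phase is 46.2 kcal/mol above the minimum at the reactant end of the path, with H7-H1 at 1.22 Å (bond order 0.25), H7-C7 at 1.42 Å (0.60), C1-H1 at 1.38 Å (0.63).

Where does the transition state lie? The transition state lies at 38% of the stretch of the path in which the bonds change.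

How high does it stand? The calculation gives a 49.1 kcal/mol barrier in electronic energy above the minimum at the reactant end of the path at B3LYP-D3(BJ)/def2-SVP in the gas phase. Beside it stands a 52.1 kcal/mol barrier in electronic energy above the minimum at the reactant end of the path at ωB97M-V/def2-TZVP//B3LYP-D3(BJ)/def2-SVP in the gas phase. The blind forecast of 45.0 kcal/mol for the barrier in electronic energy above the minimum at the reactant end of the path at B3LYP-D3(BJ)/def2-SVP in the gas phase came out 4.1 kcal/mol too low.

On the position of that saddle point, the blind forecast that the transition state would be central holds: judged by how far the bond changes have come, the transition state is central.

How many stages does the path have? The forecast that the path would run in one stage holds: the path has a single stage.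

Do H7-C7 and C1-H1 change together, or one after the other? H7-C7 and C1-H1 are about equally far along at the transition state. Along the path, H7-C7 reaches half of its change at 37% of the stretch of the path in which the bonds change, and C1-H1 reaches half of its change at 38% of that stretch. The blind forecast that H7-C7 would change before C1-H1 along the path stays open: the calculation does not settle it.

We go back to the same three bonds, H7-H1, H7-C7 and C1-H1, once more: at 72% of the stretch of the path in which the bonds change the electronic energy at B3LYP-D3(BJ)/def2-SVP in the gas phase is 34.0 kcal/mol above the minimum at the reactant end of the path, with H7-H1 at 0.79 Å (bond order 0.84), H7-C7 at 1.88 Å (0.11), C1-H1 at 1.85 Å (0.12).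

At 72% of that stretch the path is not yet at its end: the energy there lies 24.6 kcal/mol above the minimum at the product end of the path. We end with a 9.4 kcal/mol reaction energy in electronic energy between the minima at the two ends of the path at B3LYP-D3(BJ)/def2-SVP in the gas phase. At this level the step is uphill, so the forecaster's guess of a moderately exothermic reaction does not hold.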